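How far apart do the two calculated barriers of this carbonyl oxide step lie, and what do I allow for on a next step of its class?

Let us begin with the groups on the reacting atoms, read from the drawing: `COC(=O)CC/[C:8]([CH2:6]CC(=O)OC)=[O+:4]/[O-:2]>>COC(=O)CC/[C:8](=[CH:6]/CC(=O)OC)[O:4][OH:2]`.

The step drawn here, read from left to right, is a 1,4-shift of a hydrogen from the syn alkyl group of a carbonyl oxide to its end oxygen.

The carbonyl oxide unit stands at the centre of the reactant. C8 is double-bonded to O4, and O4 is bonded to the end oxygen, O2. O4 bears the formal positive charge and O2 the formal negative charge, while the molecule as a whole is neutral. O2 has no hydrogen and no bond except the one to O4.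

C8 carries two carbon chains, and each is drawn as two methylene groups in a row ending in a methyl ester. One of these chains begins at C6, a methylene carbon that carries H6 and one further hydrogen. The next carbon along from C6 is a methylene joined to the ester carbonyl carbon.

Now for the bonds. The H6-C6 bond breaks and the H6-O2 bond forms. C6-C8 rises to a double bond, and C8-O4 drops to a single bond.

The product is an alkene bearing a hydroperoxide group. C6 now bears one hydrogen and its ester chain, C8 bears O4 and the other ester chain, and O2 bears the former H6. Neither O4 nor O2 carries a formal charge.

Geometries from B3LYP-D3(BJ)/def2-SVP; on them electronic energies in the gas phase, barriers from the reactant at its lowest located minimum. At B3LYP-D3(BJ)/def2-SVP this step's barrier is 18.3 kcal/mol, at B3LYP-D3(BJ)/def2-TZVP 19.9 kcal/mol: a move by +1.6 kcal/mol. Of its class 52 steps are computed alike: for them that move has a median of +1.3 kcal/mol, and eight of ten lie between +0.6 kcal/mol and +1.8 kcal/mol: this step lies inside that span. The rule to carry over to a next step of this class computed alike: barrier at B3LYP-D3(BJ)/def2-SVP plus the class's median gives the barrier at B3LYP-D3(BJ)/def2-TZVP, within 0.7 kcal/mol for eight of ten or more of the steps counted. This step's own barriers, 18.3 kcal/mol at B3LYP-D3(BJ)/def2-SVP and 19.9 kcal/mol at B3LYP-D3(BJ)/def2-TZVP, differ by 1.6 kcal/mol; once the median is added the distance is 0.3 kcal/mol (the sum: 19.6 kcal/mol): within the allowance. This step belongs to the 52 steps counted.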